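`CO[C:8](=[CH2:6])[O:3][CH2:5][C:4](C(=O)N(C)C)=[CH2:7]>>CO[C:8]([CH2:6][CH2:7][C:4](C(=O)N(C)C)=[CH2:5])=[O:3]`

`CO[C:8]([O:3][CH2:5][C:4](Br)=[CH2:7])=[CH2:6]>>CO[C:8](=[O:3])[CH2:6][CH2:7][C:4](Br)=[CH2:5]`

The two reactions drawn here belong to one class: read from left to right, each is a Claisen-type [3,3]-sigmatropic rearrangement of an allyl vinyl or allyl aryl ether, sulfide or amine.

One group separates the two structures: C4 carries a dimethylcarbamoyl group in the dimethylcarbamoyl member and a bromine atom in the bromo member. The rest of the drawing is the same in both. Each starting material is an allyl ether of an enol. C8 carries a methoxy group, O3 and a double bond to the methylene carbon C6. O3 is joined to the methylene carbon C5, C5 is joined to C4, and C4 has a double bond to the methylene carbon C7. In both reactions the reacting atoms form a ring of six: C8, O3, C5, C4, C7 and C6. A new bond forms between C6 and C7, and O3-C5 breaks. C8-O3 and C5-C4 each rise to a double bond, while C6-C8 and C4-C7 each drop to a single bond. The changed group stands on C4, which is on neither the bond that forms nor the bond that breaks. C4 is bonded to C5, an end of the bond that breaks, and to C7, an end of the bond that forms. Each product is a methyl ester with C8 as its carbonyl carbon. A chain through C6 and C7 joins C8 to C4, and C4 now has a double bond to the methylene carbon C5. In the dimethylcarbamoyl member's product C4 still carries the dimethylcarbamoyl group, and in the bromo member's product it still carries the bromine atom.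

No lower barrier is named where the two lie within 1.0 kcal/mol; the numbers compared are electronic energies in the gas phase; for either member a barrier is the height above the reactant at its lowest located minimum; both levels use one set of geometries, optimised at B3LYP-D3(BJ)/def2-SVP.

At M06-2X/def2-TZVP one finds a barrier of 22.4 kcal/mol for the dimethylcarbamoyl member and of 26.0 kcal/mol for the bromo member; the dimethylcarbamoyl member's is the lower by 3.6 kcal/mol.

At ωB97M-V/def2-TZVP, the dimethylcarbamoyl member has a barrier of 21.8 kcal/mol and the bromo member one of 25.0 kcal/mol; between the two lies a gap of 3.2 kcal/mol, the dimethylcarbamoyl member being the lower.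

The change from M06-2X/def2-TZVP to ωB97M-V/def2-TZVP moves the dimethylcarbamoyl member's barrier by -0.6 kcal/mol and the bromo member's by -1.0 kcal/mol; with its sign, as the bromo member's barrier less the dimethylcarbamoyl member's, the gap reads +3.6 kcal/mol and then +3.2 kcal/mol: a move of 0.4 kcal/mol.

Taking the counted pairs of the class together, 1,459 pairs of 1,490 reactions, a barrier's move has a median size of 1.2 kcal/mol, a gap's move one of 0.2 kcal/mol, and eight of ten gaps move by no more than 0.4 kcal/mol; counted over the 820 pairs whose gap is called at M06-2X/def2-TZVP: the same order at ωB97M-V/def2-TZVP in 753, the other order in none, too close to call in 67; this pair is one of those counted.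

For a further pair of this class, the estimate of the gap at ωB97M-V/def2-TZVP is the gap at M06-2X/def2-TZVP, to within 0.4 kcal/mol in eight cases of ten; a barrier by itself moves by 1.2 kcal/mol in the median, at least twice as far as a gap (0.2 kcal/mol); what is counted is what the change of level does to a pair's gap, not the error of either level.

Worked on this pair: a move of 0.4 kcal/mol, within the allowance of 0.4 kcal/mol; the order of the two holds, with the dimethylcarbamoyl member the lower at M06-2X/def2-TZVP as at ωB97M-V/def2-TZVP.

How often such an estimate holds was counted on some computed cases of the class; for further cases it may hold less often.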